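Two groups stand on the reacting atoms of `Br[C:2]([CH:3]=[CH2:4])=[CH2:7].C1CC1[CH:1]=[O:8]>>Br[C:2]1=[CH:3][CH2:4][O:8][C@@H:1](C2CC2)[CH2:7]1`: a bromine atom on C2 of the diene and a cyclopropyl group on the aldehyde carbon C1. The step drawn here, read from left to right, is a hetero-Diels-Alder reaction of a diene with a heterodienophile.

The left side holds two molecules. The diene `[CH2:4]=[CH:3][C:2](=[CH2:7])Br` is a chain of four carbons, C7, C2, C3 and C4, with its double bonds at C7-C2 and C3-C4, and its two termini, C7 and C4, are methylene ends. The heterodienophile `[O:8]=[CH:1]C1CC1` is an aldehyde whose carbon-oxygen double bond is C1-O8, and C1 carries one hydrogen. The right side holds one molecule, `Br[C:2]1=[CH:3][CH2:4][O:8][C@@H:1](C2CC2)[CH2:7]1`, a six-membered ring of five carbons and one oxygen. Two bonds are new on this side: C7-C1 forms between a methylene end and the carbonyl carbon, and C4-O8 forms between the other methylene end and the carbonyl oxygen. Each of the three double bonds of the left side is gone as a double bond: C7-C2 drops to a single bond, C3-C4 drops to a single bond, and C1-O8 drops to a single bond. C2-C3 rises to a double bond. C1 in the product is a stereocentre, drawn as one enantiomer.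

Each reaction energy is the difference between the separate, relaxed molecules of the two sides: what the product side has, less what the reactant side has; everything here is at B3LYP-D3(BJ)/def2-SVP in the gas phase, the geometries and harmonic frequencies too; in this class two molecules become one. The correction of this step is +5.3 kcal/mol: its reaction energy is -25.5 kcal/mol in electronic energy and -20.2 kcal/mol with zero-point energy. The correction is a change in zero-point energy, the energy that every vibration keeps even at absolute zero: one molecule made from two has more vibrations than the two had together. Over 22,029 computed steps of every class in which two molecules become one (up to 28 non-hydrogen atoms), around a median of +4.5 kcal/mol, four in five of the corrections lie from +3.4 kcal/mol to +5.6 kcal/mol; for a step whose class is not counted, that gives: electronic reaction energy plus 4.5 kcal/mol, margin 1.1 kcal/mol. That count is mostly of cycloadditions, though, and a whole class of any kind can lie outside its margin. Within the class, over 648 counted steps, the correction has its median at +5.0 kcal/mol; +3.4 kcal/mol to +5.7 kcal/mol holds four of five; the step told here stands inside that range. The reaction energy with zero-point energy of a further step of this class is estimated by its electronic reaction energy plus 5.0 kcal/mol, the margin being 1.6 kcal/mol (how far that range reaches from its median); both margins are on the correction between the two kinds of energy, neither on the level's own error. Worked on this step, the rule by the count of molecules gives -21.0 kcal/mol; computed: -20.2 kcal/mol; 0.8 kcal/mol apart, inside the count's margin of 1.1 kcal/mol. By the class's median, -25.5 kcal/mol plus 5.0 kcal/mol, the estimate for this step is -20.5 kcal/mol: a gap of 0.3 kcal/mol to the computed -20.2 kcal/mol, inside the class's margin of 1.6 kcal/mol; on this step the class's rule is the closer of the two.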